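The groups at the reacting atoms can be read from the reaction as drawn: `O=c1o[cH:4][cH:6][cH:1][cH:8]1.CS(=O)(=O)/[CH:5]=[CH:3]/C>>CS(=O)(=O)[C@H:5]1[C@@H:8]2C(=O)O[C@@H:4]([CH:6]=[CH:1]2)[C@@H:3]1C`. The step drawn here, read from left to right, is a Diels-Alder reaction of a 2-pyrone with an alkene. The pyrone is a six-membered ring of one oxygen and five carbons. Within it, C8, C1, C6 and C4 form the diene; its end C8 is bonded to the lactone carbonyl carbon, and its other end C4 to the ring oxygen. In the alkene, C5 bears the methylsulfonyl group and C3 a methyl group, and these two groups stand trans across C5-C3. Two bonds form: C8-C5 joins the carbonyl-bearing end of the diene to the sulfonyl-bearing alkene carbon, and C4-C3 joins the oxygen-bearing end to the methyl-bearing carbon. C5-C3, C8-C1 and C6-C4 each drop to a single bond, and C1-C6 rises to a double bond. The product is bicyclic: its new six-membered carbocycle carries a lactone bridge of carbonyl carbon and ring oxygen. That bridge spans C8 and C4, and C8, C5, C3 and C4 each now have four single bonds, one of them to hydrogen. The geometries come from B3LYP-D3(BJ)/def2-SVP; the barriers, electronic energies in the gas phase, count from the separated molecules. At B3LYP-D3(BJ)/def2-SVP this step's barrier is 11.5 kcal/mol, at B3LYP-D3(BJ)/def2-TZVP 18.7 kcal/mol: a move by +7.2 kcal/mol. Eight of ten of the 180 steps of its class computed alike show a move between +4.0 kcal/mol and +6.1 kcal/mol, with a median of +4.8 kcal/mol: this step lies over the upper end of that span. For a next step computed alike expect the barrier at B3LYP-D3(BJ)/def2-TZVP within 1.3 kcal/mol of its barrier at B3LYP-D3(BJ)/def2-SVP plus the class's median: eight of ten or more of the counted steps lay inside. Taken as it is, this step's barrier at B3LYP-D3(BJ)/def2-SVP misses the one at B3LYP-D3(BJ)/def2-TZVP by 7.2 kcal/mol; with the median added the sum reads 16.3 kcal/mol and misses by 2.4 kcal/mol: outside the allowance. This step is not among the 180 steps counted.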